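The forecaster could see the structures, the bonds that change, the level and the medium. It could see no number of the calculation. I start where it started, with the drawing: `[CH4:4].[H]/N=[CH:5]\[CH:9](N)[CH:3]=[CH2:7]>>[H]/N=[CH:5]\[CH3:4].N/[CH:9]=[CH:3]\[CH3:7]`. Partner A is `[CH4:4]`, which bears H4 and C4, and partner B is `[H]/N=[CH:5]\[CH:9](N)[CH:3]=[CH2:7]`, which bears C3, C5, C7 and C9.

I read it bond by bond. C4-H4 breaks. C7-H4 forms. C4-C5 forms. C5-C9 breaks. C7-C3 drops to a single bond. C9-C3 rises to a double bond. The amino group stays on C9. C5 ends up bearing a methyl group, and that methyl carbon is C4. At the transition state the reacting atoms H4, C4, C5, C9, C3 and C7 form a ring of six atoms.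

Now the forecast. The forecaster reasoned that methane would be the worst possible hydrogen donor here. It reasoned that a strong unpolarized bond of methane would have to go in the same motion as a carbon-carbon bond. It thought that two carbon centers moving in one ring would make a poor transition state. It expected the imine on C5 and the amino group on C9 to give small help to the barrier. It concluded with one blind figure for the barrier.

The forecaster reasoned that the forming and breaking carbon-carbon bonds would be of the same type. It expected only a mild energy release from the reaction. It guessed that the forming carbon-carbon bond and the breaking one would have similar lengths with the breaking one slightly longer. It expected H4 roughly midway. It concluded that the transition state would be central.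

I turn to the calculation, height first. What follows is electronic energy at M06-2X/def2-TZVP on geometries from B3LYP-D3(BJ)/def2-SVP in the gas phase wherever nothing else is named, with each barrier counted from the separated molecules. First comes a barrier of 87.7 kcal/mol in electronic energy above the separated molecules at B3LYP-D3(BJ)/def2-SVP in the gas phase. The second figure for the same climb is a barrier of 96.4 kcal/mol in electronic energy above the separated molecules at M06-2X/def2-TZVP//B3LYP-D3(BJ)/def2-SVP in the gas phase. The blind forecast of 70.0 kcal/mol for the barrier in electronic energy above the separated molecules at M06-2X/def2-TZVP//B3LYP-D3(BJ)/def2-SVP in the gas phase came out 26.4 kcal/mol too low.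

Where does the climb go? The 42.9 kcal/mol of electronic energy to distort partner A, the 71.5 kcal/mol of electronic energy to distort partner B and the electronic interaction energy of -26.7 kcal/mol between them add up to the barrier of 87.7 kcal/mol in electronic energy above the separated molecules at B3LYP-D3(BJ)/def2-SVP in the gas phase. Next I weigh the two partners. The electronic distortion energy of partner A at B3LYP-D3(BJ)/def2-SVP in the gas phase, 42.9 kcal/mol, is smaller than that of partner B, 71.5 kcal/mol. The orbitals come after that. The gap from the HOMO of partner B to the LUMO of partner A at B3LYP-D3(BJ)/def2-SVP, 8.7 eV, is smaller than the gap from the HOMO of partner A to the LUMO of partner B at B3LYP-D3(BJ)/def2-SVP, 10.3 eV. The step as a whole carries a -2.9 kcal/mol reaction energy in electronic energy between the separate, relaxed molecules of the two sides at M06-2X/def2-TZVP//B3LYP-D3(BJ)/def2-SVP in the gas phase.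

Now the saddle point itself. It has a single imaginary frequency of 1297i cm-1. What moves in that mode? C4-H4 makes up 50% of the stretching of the four forming and breaking bonds in the imaginary mode, and C7-H4 makes up 48% of the stretching of the four forming and breaking bonds in the imaginary mode. C4-C5 makes up 1% of the stretching of the four forming and breaking bonds in the imaginary mode, and C5-C9 makes up 1% of the stretching of the four forming and breaking bonds in the imaginary mode.

The hydrogen in transit comes next. C4-H4 at the transition state, 1.51 Å, is longer than C7-H4, 1.30 Å.

Then the carbon-carbon bonds. The new bond ends at C4-C5 at 1.51 Å at the product end of the path, and the optimised structure has C4-C5 at 2.28 Å at the transition state. The forecast of 2.20 Å for C4-C5 came out 0.08 Å too short, which counts as a hit. The breaking bond begins at C5-C9 at 1.53 Å at the reactant end of the path. The saddle point has C5-C9 at 2.20 Å at the transition state. The forecast of 2.25 Å for C5-C9 came out 0.05 Å too long, which counts as a hit. But the guess that the breaking bond would be slightly longer than the forming one did not hold: C5-C9 is the shorter of the two.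

How far has each bond come? Charges are IAO charges and bond orders are Wiberg bond orders in the IAO basis, at B3LYP-D3(BJ)/def2-SVP. The two forming bonds stand with C4-C5 with a bond order of 0.38 at the transition state and C7-H4 with a bond order of 0.54. The two breaking bonds stand with C4-H4 with a bond order of 0.38 and C5-C9 with a bond order of 0.33. The old double bond and the new one stand with C7-C3 with a bond order of 1.28 and C9-C3 with a bond order of 1.42. C4-C5 has covered 37% of the way to its product bond order, and C7-H4 has covered 57% of the way to its product bond order. C4-H4 has covered 61% of the way to its product bond order, and C5-C9 has covered 66% of the way to its product bond order. On average the four forming and breaking bonds stand at 55% of their change in bond order, with a synchronicity of 0.89 at the transition state. Along the path the bonds change in one stage.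

Last comes the look of the transition state. The blind forecast that the transition state would be central holds: the saddle point is central.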